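Question: for the rearrangement `C[CH:7]([C:1](=O)CO)[CH:6]=[CH2:4]>>C[CH:7]1[CH2:4][CH:6]1[C:1](=O)CO`, what would a reader of the bare structures forecast for the barrier and the transition state, and what does the calculation give?

The forecaster reasoned that the acyl carbon would have to bridge its old and its new carbon partner in a compact arrangement. It reasoned that the terminal alkene carbon would fold in toward the carbon that the acyl group leaves. The forecaster thought that such a bridging carbon would carry partial positive character, and it mistakenly thought that its own carbonyl group would offer no stabilization, though an oxygen lone pair does stabilize positive charge on an acyl carbon, as in an acylium ion. The methyl group was thought to give only slight support. Following its mistaken view of the carbonyl group, the forecaster judged that neither a heteroatom nor a conjugated system would help, so it expected a large barrier. It reasoned that the three-membered ring of the product should leave the two sides close in energy, so the transition state should be central. The forecaster pictured the new bond to the acyl carbon as still long. It expected the ring-closing contact to be somewhat shorter, since the alkene was thought to be bending toward its partner already.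

Now the structures themselves. The reactant `[CH2:4]=[CH:6][CH:7](C)[C:1](=O)CO` is an open chain in which C7 bears a methyl group, the acyl carbon C1 and the vinyl group made of C6 and C4. The product `C[CH:7]1[CH2:4][CH:6]1[C:1](=O)CO` holds a three-membered ring of C7, C4 and C6, with C1 attached to C6. Between the two drawings C6-C1 forms, C7-C4 forms and C7-C1 breaks, and C6-C4 drops to a single bond. The four reacting atoms form a ring of four at the transition state.

For the geometry, the calculation gives lengths of 1.55 Å for C6-C1 and 2.18 Å for C7-C4 and 1.57 Å for C7-C1 at the transition state. On the two contacts of C7: C7-C4 at the transition state, 2.18 Å, is longer than C7-C1, 1.57 Å. To say how far each bond has changed, a convention is needed: bond orders are Wiberg bond orders in the IAO basis and charges are IAO charges, at B3LYP-D3(BJ)/def2-SVP on the data set's geometries. The calculation then gives a C6-C1 bond order of 0.82 at the transition state, a C7-C4 bond order of 0.39 and a C7-C1 bond order of 0.79. The alkene bond shows a C6-C4 bond order of 1.44. As shares of the change: C6-C1 has made 80% of its change in bond order, and C7-C4 has made 39% of its change in bond order. For the breaking bond, C7-C1 has made 17% of its change in bond order. Over all three, on average the three forming and breaking bonds stand at 45% of their change in bond order. The bridging carbon carries a charge of 0.28 e on C1.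

The remaining matter is the energy. On the convention: the level is B3LYP-D3/TZVP in the gas phase and the energies are given in electronic energy, unless something else is named; a barrier is counted from the reactant as the data set optimised it on its own. The RGD1 data set reports no path followed from this saddle point at a DFT level; it assigned the saddle point to this reaction with a trained classifier; the energies, at B3LYP-D3/TZVP, are the set's own, and the bond orders and charges are ours, at B3LYP-D3(BJ)/def2-SVP on the set's geometries. The calculation gives a 76.9 kcal/mol barrier in electronic energy at B3LYP-D3/TZVP in the gas phase (above the reactant as the data set optimised it on its own). Between the two sides it gives a reaction energy of 3.9 kcal/mol in electronic energy at B3LYP-D3/TZVP in the gas phase (between the molecules of the two sides, each as the data set optimised it on its own). For the way back it gives a 72.9 kcal/mol reverse barrier in electronic energy at B3LYP-D3/TZVP in the gas phase (above the product as the data set optimised it on its own).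

The verdicts come item by item. On the barrier: the blind forecast of 62.0 kcal/mol for the barrier in electronic energy at B3LYP-D3/TZVP in the gas phase (above the reactant as the data set optimised it on its own) was 14.9 kcal/mol too low. On the position of the transition state: the blind forecast that the transition state would be central holds: the transition state is central. On the bond to the acyl carbon: the blind forecast of 2.15 Å for C6-C1 at the transition state was 0.60 Å too long. On the ring closure: the forecast of 2.05 Å for C7-C4 was 0.13 Å too short, which counts as a hit.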